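`C/[CH:4]=[C:3](\CC#N)[O:7][B:8](C)C.C[CH:6]=[O:5]`

Which bonds have to be made and which broken among C4, C6, O5, B8 and O7? Read them off the drawing: `C/[CH:4]=[C:3](\CC#N)[O:7][B:8](C)C.C[CH:6]=[O:5]>>C[C@H:4]([C:3](CC#N)=[O:7])[C@@H:6](C)[O:5][B:8](C)C`.

As drawn, from left to right, this step is an aldol addition of a boron enolate to an aldehyde over a ring of six in which boron passes from the enolate's oxygen to the aldehyde's.

What do you have on the left? Two molecules. The enolate `C/[CH:4]=[C:3](\CC#N)[O:7][B:8](C)C` carries its oxygen O7 on C3, and O7 is bonded to boron B8, which bears two methyl groups. C3 also holds the cyanomethyl group, and C4, the other end of the C4-C3 double bond, holds a methyl group. The other molecule is acetaldehyde, `C[CH:6]=[O:5]`, with a methyl group on its carbonyl carbon C6 and with O5 as its carbonyl oxygen. And on the right? One molecule, `CB(C)O[C@H](C)[C@H](C)C(=O)CC#N`.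

Which bonds are new? C4-C6 forms, joining the two carbon skeletons, and B8-O5 forms, placing boron on the aldehyde's oxygen. Which bond is gone? O7-B8 breaks. What else changes in the drawing? C4-C3 drops to a single bond, O5-C6 drops to a single bond, and C3-O7 rises to a double bond. You now have a ketone at C3. C4 and C6 are stereocentres in the product, each drawn with a defined configuration.

Each reaction energy is the difference between the separate, relaxed molecules of the two sides: what the product side has, less what the reactant side has; a single level serves throughout, B3LYP-D3(BJ)/def2-SVP in the gas phase, for geometries and harmonic frequencies too; the class is one in which two molecules become one. The correction of this step is +4.2 kcal/mol: its reaction energy is -30.7 kcal/mol in electronic energy and -26.5 kcal/mol with zero-point energy. The correction is a change in zero-point energy, the energy that every vibration keeps even at absolute zero: two molecules end as one, so free motion has turned into further vibrations, and the product side holds more zero-point energy. Class aside, over 22,029 computed steps in which two molecules become one, none larger than 28 non-hydrogen atoms, the middle one of the corrections is +4.5 kcal/mol; four in five stay between +3.4 kcal/mol and +5.6 kcal/mol; so a step of no known class is estimated by its electronic reaction energy plus 4.5 kcal/mol, with 1.1 kcal/mol as the margin. That margin comes from the classes counted, most of them cycloadditions, and holds less often outside them. For the 54 steps counted in this class alone the correction has a median of +4.2 kcal/mol and spans +3.5 kcal/mol to +4.8 kcal/mol in four cases of five; the step told here stands inside that range. For a further step of the class: add 4.2 kcal/mol to its electronic reaction energy to obtain the one with zero-point energy; margin 0.7 kcal/mol, as far as that range reaches from the median; the margins told here describe the correction's spread, not the reaction energy's accuracy. Here the rule by the count of molecules yields -26.2 kcal/mol and the calculation -26.5 kcal/mol: a gap of 0.3 kcal/mol, inside that rule's margin of 1.1 kcal/mol. The class's rule on this step: -30.7 kcal/mol plus 4.2 kcal/mol gives -26.5 kcal/mol, which is the computed value to the tenth; on this step the class's rule is the closer of the two.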